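`CC(C)C[C:5]1(C)[O:4][NH:6]1`

I begin with the drawing. C5 is the ring carbon, and it carries a methyl group and an isobutyl group. N6 is the ring nitrogen, and it carries one hydrogen. O4 is the ring oxygen, and it carries no group at all. Those three atoms make a three-membered ring. The methyl group and the isobutyl group stay on C5 on both sides of the arrow. The carbons of the isobutyl group take no part in the bonds that change. I write the step down: `CC(C)C[C:5]1(C)[O:4][NH:6]1>>CC(C)C/[C:5](C)=[NH+:6]\[O-:4]`.

Now I compare the two sides. The ring is gone on the right. C5-O4 breaks. C5-N6 rises to a double bond. O4 stays on N6 and now has a formal negative charge. N6 keeps its hydrogen and has a formal positive charge. The bond between O4 and N6 is drawn single on both sides. No atom moves to a new neighbour. There is one molecule on each side, so this is the ring opening of a single molecule. I commit to that reading.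

Next I set down how a forecaster reasoned from these structures. The forecaster reasoned that the lone pairs on nitrogen and oxygen must reorganize while the sigma bond breaks. It thought that this would cost energy, and that the loss of the ring would repay part of it. The forecaster guessed one figure for the barrier from that balance. The forecaster reasoned that the loss of the ring and the new dipole should release energy, so the transition state should not sit late. The forecaster judged the transition state to be central, since bonds would still have to stretch before the new double bond could develop. The forecaster expected the carbon-oxygen stretch and the flattening at carbon and nitrogen to run as one smooth stage.

I go to the path now. Energies are given in electronic energy at B3LYP-D3(BJ)/def2-SVP in the gas phase, unless something else is named, and a barrier is counted from the minimum at the reactant end of the path. The charges are IAO charges and the bond orders are of Wiberg's kind, in the IAO basis. The bond to watch is C5-O4. What do its length and bond order look like on the climb toward the top? At 76% of the stretch of the path in which the bonds change the electronic energy at B3LYP-D3(BJ)/def2-SVP in the gas phase is 38.3 kcal/mol above the minimum at the reactant end of the path, with C5-O4 at 1.93 Å (bond order 0.57).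

Now I want the top of the climb. Where does the saddle point sit in that stretch? The transition state lies at 95% of the stretch of the path in which the bonds change. How high is it? The calculation gives a barrier of 41.1 kcal/mol in electronic energy above the minimum at the reactant end of the path at B3LYP-D3(BJ)/def2-SVP in the gas phase. Beside it stands a barrier of 44.1 kcal/mol in electronic energy above the minimum at the reactant end of the path at ωB97M-V/def2-TZVP//B3LYP-D3(BJ)/def2-SVP in the gas phase. The blind forecast of 32.0 kcal/mol for the barrier in electronic energy above the minimum at the reactant end of the path at B3LYP-D3(BJ)/def2-SVP in the gas phase was 9.1 kcal/mol too low.

And how far along is the breaking bond? C5-O4 is half changed at 66% of the stretch of the path in which the bonds change. As to the place of the saddle point, the blind forecast that the transition state would be central does not hold: judged by how far the bond changes have come, the transition state is late.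

Now the shape of the path. The forecast that the path would run in one stage holds: along the path the bonds change in one stage.

I read C5-O4 once more, beyond the saddle point. At 98% of the stretch of the path in which the bonds change the electronic energy at B3LYP-D3(BJ)/def2-SVP in the gas phase is 41.1 kcal/mol above the minimum at the reactant end of the path, with C5-O4 at 2.03 Å (bond order 0.39). At 98% of that stretch the path is not yet at its end: the energy there lies 53.4 kcal/mol above the minimum at the product end of the path. The step has a reaction energy in electronic energy between the minima at the two ends of the path at B3LYP-D3(BJ)/def2-SVP in the gas phase that comes to -12.3 kcal/mol. This step's reaction energy is better taken from ωB97M-V/def2-TZVP, which on the same geometries gives -5.2 kcal/mol.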